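The reactant `C[C@@H:5]([O:9][CH:4]=[CH2:1])[C:6]#[C:7]c1ccc(C#N)cc1` carries a methyl group and a hydrogen on C5, the carbon bonded to O9 and to the alkyne carbon C6. The other alkyne carbon, C7, bears a benzene ring with a cyano group in the para position. On the far side of O9 sits a vinyl unit, with C4 attached to the oxygen and C1 as its methylene end. The drawn product is `C[CH:5]=[C:6]=[C:7](c1ccc(C#N)cc1)[CH2:1][CH:4]=[O:9]`. The six atoms C1, C4, O9, C5, C6 and C7 form the chain that links the two drawn changes: C1-C7 forms and O9-C5 breaks. As drawn, C4-O9 rises to a double bond, C1-C4 drops to a single bond, C5-C6 rises to a double bond, and the triple bond C6-C7 becomes a double bond.

The step drawn here, read from left to right, is a propargyl Claisen-type [3,3]-sigmatropic rearrangement to an allene. In the computed transition state, the group on the carbon losing its bond to oxygen is pseudo-equatorial: seen along the breaking bond, it lies farther than that carbon's hydrogen from the carbon beyond the oxygen; the pseudo-axial arrangement was not computed, so this barrier is that of the pseudo-equatorial arrangement alone and is not shown to be the reaction's lowest.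

The forecaster reasoned that the step should pass through a single cyclic transition state with no intermediate and that the path would run in one stage. The forecaster argued that the methyl group on C5 would stabilize positive or radical character at that carbon. The forecaster concluded that O9-C5 should stretch readily and should change before C1-C7. The forecaster thought that the aryl ring on C7 could delocalize negative or radical character, which would let the C1-C7 contact remain partly formed. The forecaster concluded that the transition state should lie centrally between the two ends because a strong bond would be traded for a strong bond. The forecaster reasoned that the carbon-oxygen bond would have to stretch before the new bond paid back. The forecaster thought that the methyl group and the aryl ring should lower the barrier somewhat.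

Turning to the calculation, unless something else is named, an energy here is an electronic energy at B3LYP-D3(BJ)/def2-SVP in the gas phase, and a barrier is counted from the minimum at the reactant end of the path. Bond orders are Wiberg bond orders in the IAO basis and charges are IAO charges. The blind forecast that the path would run in one stage holds: the path has a single stage.

The two bonds to watch along the path are C1-C7 and O9-C5. 4% into the stretch of the path in which the bonds change, the electronic energy at B3LYP-D3(BJ)/def2-SVP in the gas phase stands at 15.1 kcal/mol above the minimum at the reactant end of the path; C1-C7 is 2.63 Å long (bond order 0.04), O9-C5 is 1.49 Å long (0.85).

Where does the transition state lie? The transition state comes at 39% of the stretch of the path in which the bonds change. On the two drawn bonds, at the transition state, C1-C7 is less advanced than O9-C5. As for its place on the way from reactant to product, the blind forecast that the transition state would be central holds: judged by how far the bond changes have come at the transition state, 41% on average (under 40% early, over 60% late), the transition state is central; the per cent of the stretch says where it lies on the way, which is another measure.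

Do C1-C7 and O9-C5 change together or one after the other? O9-C5 is half changed at 37% of the stretch of the path in which the bonds change, and C1-C7 is half changed at 54% of that stretch. On the sequence of the two, the blind forecast that O9-C5 would change before C1-C7 along the path has the numbers leaning in its favor: they put O9-C5 ahead, though not by enough on every measure for a firm call.

How high is the barrier? The calculation gives a barrier of 32.2 kcal/mol in electronic energy above the minimum at the reactant end of the path at ωB97M-V/def2-TZVP//B3LYP-D3(BJ)/def2-SVP in the gas phase. Beside it stands a barrier of 26.4 kcal/mol in electronic energy above the minimum at the reactant end of the path at B3LYP-D3(BJ)/def2-SVP in the gas phase. The blind forecast of 27.0 kcal/mol for the barrier in electronic energy above the minimum at the reactant end of the path at B3LYP-D3(BJ)/def2-SVP in the gas phase came out 0.6 kcal/mol too high, which counts as a hit.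

The same two bonds, C1-C7 and O9-C5, come back into view at the next point. 96% into the stretch of the path in which the bonds change, the electronic energy at B3LYP-D3(BJ)/def2-SVP in the gas phase stands at 2.2 kcal/mol below the minimum at the reactant end of the path; C1-C7 is 1.59 Å long (bond order 0.91), O9-C5 is 2.40 Å long (0.04). The point at 96% of that stretch is not the path's end: its energy stands 18.5 kcal/mol above the minimum at the product end of the path. The step has a reaction energy in electronic energy between the minima at the two ends of the path at B3LYP-D3(BJ)/def2-SVP in the gas phase that comes to -20.7 kcal/mol.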